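`O=[C:3]1[CH:7]=[C:2](c2ccccc2)[C@H:8]1Cl>>O=[C:3]=[CH:7]/[C:2](c1ccccc1)=[CH:8]/Cl`

`O=[C:3]1[CH:7]=[C:2](c2ccccc2)[C@H:8]1C(F)(F)F>>O=[C:3]=[CH:7]/[C:2](c1ccccc1)=[CH:8]/C(F)(F)F`

The two reactions shown share their class: either one, taken from left to right as drawn, is an electrocyclic ring opening of a cyclobutenone to a vinylketene.

The single change between the two structures is the group on C8: a chlorine atom in the chloro member, a trifluoromethyl group in the trifluoromethyl member. The left-hand side of each reaction is a four-membered ring of C3, C7, C2 and C8. In it C3 carries the carbonyl oxygen, C7 and C2 share the ring double bond, C2 bears a phenyl ring, and C8 bears a hydrogen and the varied group, with C3 and C2 as its ring neighbours. The right-hand side of each reaction is an open chain: at one end the ketene carbon C3, doubly bonded to oxygen and to C7, then C2 with its phenyl ring, and at the other end C8, doubly bonded to C2. Both reactions make the same changes. C3-C8 breaks, and with it the ring is gone. C3-C7 rises to a double bond. C2-C8 rises to a double bond. C7-C2 drops to a single bond. The varied group sits on C8 on both sides of both reactions, on an atom whose bonds change. On the left-hand side C8 is bonded to C3; on the right-hand side C3 lies three bonds away from C8 along the chain.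

One definition serves both members: right-hand side less left-hand side, taken between the reactant and the product, each at its lowest located minimum; which member has the lower, that is the more negative, reaction energy is said only for differences above 1.0 kcal/mol; the four reaction energies are electronic energies, computed at B3LYP-D3(BJ)/def2-SVP; the four numbers rest on the structures optimised in the gas phase. In the gas phase the chloro member shows a reaction energy of 1.7 kcal/mol, the trifluoromethyl member one of 4.1 kcal/mol; the two differ by 2.4 kcal/mol, with the chloro member the lower. Taken in a conductor-like polarizable continuum model of toluene, the reaction energy is 3.1 kcal/mol in the chloro member's case and 5.2 kcal/mol in the trifluoromethyl member's, so that the chloro member lies 2.1 kcal/mol lower. Subtracting the chloro member's reaction energy from the trifluoromethyl member's gives the energy of a formal exchange: the trifluoromethyl member's reaction forwards, the chloro member's backwards. Between the gas phase and the conductor-like model of toluene the shifts in reaction energy are +1.4 kcal/mol for the chloro member, +1.1 kcal/mol for the trifluoromethyl member: the difference goes from +2.4 kcal/mol to +2.1 kcal/mol, a change of 0.3 kcal/mol. For 275 pairs from 256 reactions of the class, by size, reaction energies shift by 1.0 kcal/mol in the median and differences change by 0.3 kcal/mol; eight in ten differences change by no more than 0.5 kcal/mol; ranking is possible in the gas phase for 198 pairs: in the conductor-like model of toluene the ranking comes out the same in 188, opposite in none, too close to call in 10; that count includes this pair. On a further pair from this class, the difference in the conductor-like model of toluene can be put equal to the one in the gas phase, a rule that is off by 0.5 kcal/mol or less eight times out of ten; the lower member stays the lower in 188 of 198 pairs that can be ranked; for a single reaction energy the median shift is 1.0 kcal/mol, two times the difference's 0.3 kcal/mol or more; what is measured is the change of medium, not the error of the continuum model. The rule, applied to this pair, misses by 0.3 kcal/mol, within the 0.5 kcal/mol allowed; and the chloro member keeps the lower reaction energy from the gas phase to the conductor-like model of toluene.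

How often such an estimate holds was counted on some computed cases of the class; for further cases it may hold less often.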